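In `CC(C)(C)[C@H:1](C)[c:2]1[n:3][o:5][c:9](=O)[o:6]1`, C1 carries a methyl group, a tert-butyl group and one hydrogen, and it is a stereocentre as drawn. Its fourth bond runs to C2, a member of a five-membered ring whose atoms are C2, N3, O5, C9 and O6 in that sequence; C9 also carries a carbonyl oxygen outside the ring. The product side holds `CC(C)(C)[C@H:1](C)[N:3]=[C:2]=[O:6]` and `O=[C:9]=[O:5]`. As drawn, from left to right, this step is a loss of carbon dioxide from a dioxazolone to an isocyanate (the Lossen type). In the isocyanate, N3 carries C1, and C2 stands between N3 and O6. Carbon dioxide is made up of C9, O5 and the carbonyl oxygen of the ring compound. One bond is new on the product side: C1-N3 forms. C1 passes from C2 to N3, and C1-C2 breaks. Within the ring, N3-O5 breaks, and C9-O6 breaks as well. C2-O6 rises to a double bond. O5-C9 also rises to a double bond. As drawn, C2 has no carbon partner on the product side, and N3 has no oxygen partner. One set of geometries, optimised at B3LYP-D3(BJ)/def2-SVP, serves both levels; by reaction energy is meant the difference between the separate, relaxed molecules of the two sides; the comparison is of electronic energies in the gas phase. This step's reaction energy reads -40.8 kcal/mol at B3LYP-D3(BJ)/def2-SVP and -45.2 kcal/mol at B3LYP-D3(BJ)/def2-TZVP, a shift of -4.4 kcal/mol. In this class, with 256 steps counted, the same change of level shifts the reaction energy by -3.9 kcal/mol in the median, by -4.5 kcal/mol to -3.5 kcal/mol in eight of ten; this step, one of those counted, lies inside that span. As to a further step of the class, take 3.9 kcal/mol off the value at B3LYP-D3(BJ)/def2-SVP, and the result estimates its reaction energy at B3LYP-D3(BJ)/def2-TZVP, with a margin of 0.6 kcal/mol, that span's farthest reach from its median; that margin is on the change of level alone. On this step: -40.8 kcal/mol less 3.9 kcal/mol gives -44.7 kcal/mol; at B3LYP-D3(BJ)/def2-TZVP the calculation gives -45.2 kcal/mol; 0.5 kcal/mol apart, inside the margin.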